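`O=[c:9]1[o:8][n:2][c:5](-[c:3]2ccccc2Br)[o:7]1>>O=[C:9]=[O:8].Brc1cccc[c:3]1[N:2]=[C:5]=[O:7]`

`O=[c:9]1[o:8][n:2][c:5](-[c:3]2ccccc2Cc2ccccc2)[o:7]1>>O=[C:9]=[O:8].c1ccc(Cc2cccc[c:3]2[N:2]=[C:5]=[O:7])cc1`

The two reactions drawn here belong to one class: read from left to right, each is a loss of carbon dioxide from a dioxazolone to an isocyanate (the Lossen type).

One change between the two structures: the bromo member carries a bromine atom where the benzyl member carries a benzyl group, a methylene bridge to a second phenyl ring. This group stands on the aromatic ring, on the ortho carbon, directly next to C3. It is on no atom that makes or breaks a bond. At C3 one bond forms and another breaks, and the group sits on the neighbouring ring carbon.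

Each reactant is a five-membered ring of C9, O8, N2, C5 and O7. A carbonyl oxygen sits on C9, and the phenyl ring is joined to C5 through C3. For both members, C3-N2 forms, while C3-C5, N2-O8 and C9-O7 break. C5-O7 rises to a double bond, and so does O8-C9. The five-membered ring is gone in the products.

Each member gives carbon dioxide, built from C9, O8 and the carbonyl oxygen, plus an aryl isocyanate. In that isocyanate, N2 is bonded to C3 and to C5, and C5 to O7. The bromine atom of the bromo member and the benzyl group of the benzyl member stay on their ring carbon, next to C3.

One set of geometries, from B3LYP-D3(BJ)/def2-SVP, serves both levels; the barriers are given in electronic energy, in the gas phase; which barrier is the lower is said only for gaps over 1.0 kcal/mol; either member's barrier starts from the reactant at its lowest located minimum.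

At M06-2X/def2-TZVP, the bromo member has a barrier of 46.2 kcal/mol and the benzyl member one of 46.8 kcal/mol; the gap, 0.6 kcal/mol, is too close to call.

At ωB97M-V/def2-TZVP the calculation gives 41.2 kcal/mol for the bromo member and 42.7 kcal/mol for the benzyl member: the two lie 1.5 kcal/mol apart, and the bromo member has the lower barrier.

Set against M06-2X/def2-TZVP, ωB97M-V/def2-TZVP moves the bromo member's barrier by -5.0 kcal/mol and the benzyl member's by -4.1 kcal/mol: the gap (the benzyl member's barrier less the bromo member's) goes from +0.6 kcal/mol to +1.5 kcal/mol and so moves by 0.9 kcal/mol.

Over 269 counted pairs, made of 190 reactions of this class, the median size of a barrier's move is 4.6 kcal/mol, that of a gap's move 0.1 kcal/mol; 0.2 kcal/mol or less is the move of eight gaps in ten; where the gap is called at M06-2X/def2-TZVP, in 44 pairs, the order holds at ωB97M-V/def2-TZVP in 42, turns in none and is too close to call in 2; the count takes in this pair too.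

For a further pair of this class, take the gap at M06-2X/def2-TZVP as the estimate of the gap at ωB97M-V/def2-TZVP, usually to within 0.2 kcal/mol; against a gap's 0.1 kcal/mol, a barrier's own median move is 4.6 kcal/mol: twice as much or more; the 0.2 kcal/mol comes from the spread of the gaps' moves and says nothing of the error of either level.

With 0.9 kcal/mol, the move of this pair's gap lies beyond the allowance of 0.2 kcal/mol; and an order that cannot be called at M06-2X/def2-TZVP is called at ωB97M-V/def2-TZVP: the lower barrier is the bromo member's.

How often such an estimate holds was counted on some computed cases of the class; for further cases it may hold less often.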